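Notes to self, starting with the groups at the reacting atoms, read off the drawing: `CC(=O)[CH:2]=[N+:7]=[N-:6].CCOC(=O)[C:1]#[CH:9]>>CCOC(=O)[C:1]1=[CH:9][N:6]=[N:7][C@@H:2]1C(C)=O`. The step drawn here, read from left to right, is a 1,3-dipolar cycloaddition of a diazo compound to an alkyne. The diazo compound is diazoacetone: C2 carries one hydrogen and an acetyl group and is bonded to N7, which is bonded to N6, and the drawing puts the formal plus charge on N7 and the minus charge on N6. The alkyne is ethyl propiolate: C1 carries the ethyl ester group, and C9, at the other end of the triple bond, carries one hydrogen. A carbonyl carbon stands directly on C2 and on C1, and none stands on N6 or C9. Two bonds form: C2-C1 forms between the diazo carbon and the alkyne carbon with the ester group, and N6-C9 forms between the outer nitrogen and the alkyne carbon with the hydrogen. C2-N7 drops to a single bond, and C1-C9 drops from a triple to a double bond. The product is a five-membered ring of C1, C9, N6, N7 and C2 with no formal charge drawn. Its C2 holds four different substituents, namely hydrogen, the acetyl group, N7 and C1, and is drawn with one defined configuration. Nothing was optimised in a solvent model: the gas-phase geometries are kept, and the energy in such a model is computed on them as they are; a barrier is counted from the separated molecules; the barriers told here are electronic energies, all at B3LYP-D3(BJ)/def2-SVP. This step has a barrier of 9.6 kcal/mol in the gas phase and one of 11.2 kcal/mol in a conductor-like polarizable continuum model of toluene: a change of +1.6 kcal/mol. In the class as counted, 739 steps, the same change of medium shifts the barrier by +1.0 kcal/mol in the median, and by +0.1 kcal/mol to +1.7 kcal/mol in eight of ten; this step is one of the counted; it lies within that span. Turning to a further step of this class, the barrier in the gas phase plus 1.0 kcal/mol serves as the estimate of the one in the conductor-like model of toluene, in most cases within 0.9 kcal/mol, the span's greatest distance from the median; no error of a continuum model is in that margin, only the spread of the shift; more than half of the median shift is margin here (0.9 kcal/mol of 1.0 kcal/mol): the direction carries to a further step, the size much less so. For the step at hand, 9.6 kcal/mol plus 1.0 kcal/mol gives 10.6 kcal/mol, beside 11.2 kcal/mol computed in the conductor-like model of toluene; the two lie 0.6 kcal/mol apart, inside the margin; without the 1.0 kcal/mol of the rule the gap is 1.6 kcal/mol.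

How often such an estimate holds was counted on some computed cases of the class; for further cases it may hold less often.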